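`C/[N+:7]([O-:1])=[CH:5]/c1cccs1.FC(F)(F)[C:2]#[CH:9]`

I need two new bonds, C5-C9 and O1-C2, in `C/[N+:7]([O-:1])=[CH:5]/c1cccs1.FC(F)(F)[C:2]#[CH:9]>>C[N:7]1[O:1][C:2](C(F)(F)F)=[CH:9][C@H:5]1c1cccs1`. The step drawn here, read from left to right, is a 1,3-dipolar cycloaddition of a nitrone to an alkyne.

I read the nitrone atom by atom. O1 is bonded to N7 and carries the formal negative charge. N7 carries the formal positive charge and a methyl group. C5 is double-bonded to N7 and holds the thiophene ring, along with one hydrogen. That settles the left partner.

Now the alkyne. C2 carries the trifluoromethyl group. C9 is the end with the hydrogen. C2 and C9 are joined by a triple bond.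

Now I match the ends. O1 has to reach C2, and C5 has to reach C9. So the atoms N7, O1, C2, C9 and C5 close a ring. The product has a ring of five atoms.

Next, what else the drawing demands. C5-N7 drops to a single bond. C9-C2 is triple on the left and double on the right. The methyl group stays on N7, the thiophene ring stays on C5, and the trifluoromethyl group stays on C2. Formal charges are gone from N7 and O1 on the right. That is the bookkeeping done, and now I want numbers.

Bond orders enter here: the bond orders are of Wiberg's kind, in the IAO basis. Energies enter too: unless something else is named, barriers are counted from the complex of the two partners and given in electronic energy, in the gas phase, at B3LYP-D3(BJ)/def2-SVP.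

I look at C5-C9 and O1-C2. At 1% of the stretch of the path in which the bonds change, the electronic energy at B3LYP-D3(BJ)/def2-SVP in the gas phase is 6.0 kcal/mol above the complex of the two partners, with C5-C9 at 2.71 Å (bond order 0.05), O1-C2 at 2.44 Å (0.07).

I stay with C5, C9, O1 and C2. Where does the transition state lie on this path? The transition state comes at 44% of the stretch of the path in which the bonds change.

How high is that saddle point? The calculation finds a barrier of 15.9 kcal/mol at B3LYP-D3(BJ)/def2-SVP in the gas phase, in electronic energy, above the complex of the two partners. A second calculation on that geometry gives a barrier of 17.0 kcal/mol at ωB97M-V/def2-TZVP//B3LYP-D3(BJ)/def2-SVP in the gas phase, in electronic energy, above the complex of the two partners.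

Is this transition state early or late? At the transition state the two forming bonds stand, on average, at 33% of their change in bond order; under 40% counts as early and over 60% as late, so it is early; the per cent of the stretch measures something else, the place on the way. Along the path the bonds change in one stage.

Now I look at C5-C9 and O1-C2 again. At 97% of the stretch of the path in which the bonds change, the electronic energy at B3LYP-D3(BJ)/def2-SVP in the gas phase is 24.3 kcal/mol below the complex of the two partners, with C5-C9 at 1.59 Å (bond order 0.94), O1-C2 at 1.42 Å (0.99). The point at 97% of that stretch is not the path's end: its energy stands 12.1 kcal/mol above the minimum at the product end of the path. The calculation gives a reaction energy of -36.4 kcal/mol at B3LYP-D3(BJ)/def2-SVP in the gas phase, in electronic energy, between the minima at the two ends of the path.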